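`C#C[CH:1]([CH:6]=C)[NH:2][CH:4]=O`

Start with the groups you can read off the drawing: C1 carries an ethynyl group and a vinyl group, and N2, right next to it, carries a formyl group. Here is the reaction: `C#C[CH:1]([CH:6]=C)[NH:2][CH:4]=O>>C=[CH:6][CH:4]=O.[H]/[N:2]=[CH:1]\C#C`. A class here gathers steps in which the same bonds change; in this step a carbon-carbon bond forms, a carbon-carbon bond breaks, a carbon-nitrogen bond breaks and a carbon-nitrogen single bond becomes a double bond; its fellow members are steps that start from one molecule, from two public data sets, recomputed here. Membership goes by the changing bonds and by which of them share an atom, not by what else the molecule bears; the largest member has 10 non-hydrogen atoms. What is the reactant? It is a single molecule, a formamide whose nitrogen N2 stands on C1 and bears one hydrogen. What else is on C1? It bears one hydrogen of its own, and the vinyl group is joined to it through the inner carbon C6, which has one hydrogen and a methylene end. C4 is the formyl carbon, with one hydrogen and a double bond to oxygen. Which bonds change? C4-C6 forms, C6-C1 breaks, C4-N2 breaks, and C1-N2 rises to a double bond. At the saddle point, C1, N2, C4 and C6 form a ring of four atoms. And what do you get? Two molecules. One is propenal, whose new bond joins C6 to the formyl carbon C4. The other is an imine, with C1 bearing the ethynyl group and one hydrogen, and N2 bearing one hydrogen. Electronic energies in the gas phase, barriers from the minimum at the reactant end of the path; both levels on geometries from B3LYP-D3(BJ)/def2-SVP. This step's barrier reads 95.8 kcal/mol at M06-2X/def2-TZVP and 96.0 kcal/mol at ωB97M-V/def2-TZVP, a move by +0.2 kcal/mol. Of its class 162 steps are computed alike: for them that move has a median of -0.3 kcal/mol, and eight of ten lie between -1.4 kcal/mol and +1.0 kcal/mol: this step lies inside that span. The class's median move is small, -0.3 kcal/mol, so it is the allowance that counts; the barrier at ωB97M-V/def2-TZVP of a next step computed alike is estimated by its barrier at M06-2X/def2-TZVP with the class's median added, give or take 1.3 kcal/mol: in the class itself that held for eight of ten or more of the steps. On this step itself the barrier at M06-2X/def2-TZVP lies 0.2 kcal/mol from the one at ωB97M-V/def2-TZVP; the median added brings it to 95.5 kcal/mol, 0.5 kcal/mol away: within the allowance; for this one step adding the median widens the miss. This step is itself among the 162 steps counted.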